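Groups first, straight from the drawing: `COC(=O)C[C:7]1([N+:3](C)(C)[O-:4])CC[CH2:5]1>>COC(=O)C[C:7]1=[CH:5]CC1.C[N:3](C)[OH:4]`. The step drawn here, read from left to right, is a Cope elimination. The reactant `COC(=O)C[C:7]1([N+:3](C)(C)[O-:4])CC[CH2:5]1` is built on a four-membered carbon ring. C7 is a ring carbon with no hydrogen on it: it bears N3 and a methylene that leads to a methyl ester group, and its other two bonds go into the ring, one of them to C5. N3 is the nitrogen of an amine oxide. It has four bonds, to C7, O4 and two methyl groups, and carries a formal plus charge, while O4 is bonded to N3 alone and carries the formal minus charge. C5 is the ring methylene next to C7, and H5 is one of its two hydrogens. Two bonds break and one forms: H5-C5 breaks, H5-O4 forms, and C7-N3 breaks. C5-C7 rises to a double bond. The ring in `COC(=O)C[C:7]1=[CH:5]CC1` is a cyclobutene, where C5 now bears one hydrogen and C7 has the ester-carrying methylene as its one substituent. The second product, `C[N:3](C)[OH:4]`, is dimethylhydroxylamine: O4 now bears the former H5, and N3 is neutral with three bonds. In this class one molecule passes through the saddle point; its barriers here are measured from the reactant at its lowest located minimum, at B3LYP-D3(BJ)/def2-SVP, on that level's own geometries and harmonic frequencies, the gas ideal at 1 atm, 298.15 K. From electronic to Gibbs free energy a barrier adds three changes: zero-point energy, thermal enthalpy, and entropy times minus the temperature. In electronic energy the barrier is 21.4 kcal/mol, in free energy 16.4 kcal/mol: this step's correction comes to -5.0 kcal/mol. The entropy term alone comes to -0.8 kcal/mol: a single molecule keeps its translation and nearly all its rotation on the way to the saddle point. Four in five corrections among 86 counted steps of this class fall between -5.5 kcal/mol and -3.5 kcal/mol; the median is -4.5 kcal/mol; the step told here lies inside that range. With only the electronic barrier of a further step in hand: take off 4.5 kcal/mol, keep 1.0 kcal/mol as margin; at least four of five counted steps lay inside. What the median correction gives here, 16.9 kcal/mol, misses the computed 16.4 kcal/mol by 0.5 kcal/mol: inside the margin. B3LYP-D3(BJ)/def2-SVP puts this step's electronic barrier too low: on the same geometries ωB97M-V/def2-TZVP gives 31.8 kcal/mol.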